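`Cl[C:9]([CH:6]=[CH2:8])=[CH2:7].CO/[CH:2]=[CH:1]/[N+](=O)[O-]`

Two carbon-carbon bonds have to be made here: C8-C2 forms and C7-C1 forms, each joining a terminal methylene carbon of one molecule to an alkene carbon of the other. Nothing has to be broken outright. In the same step, C6-C9 rises to a double bond, and C8-C6, C9-C7 and C2-C1 each drop to a single bond. The whole change is written `Cl[C:9]([CH:6]=[CH2:8])=[CH2:7].CO/[CH:2]=[CH:1]/[N+](=O)[O-]>>CO[C@@H:2]1[CH2:8][CH:6]=[C:9](Cl)[CH2:7][C@H:1]1[N+](=O)[O-]`.

The diene is `Cl[C:9]([CH:6]=[CH2:8])=[CH2:7]`, a chain of four carbons running C7, C9, C6, C8, with a double bond at each end of the chain. C9 is an inner carbon and carries the chlorine, and C6, the other inner carbon, carries one hydrogen. C7 and C8 are unsubstituted methylene ends, and the chlorine therefore stands on the neighbour of C7.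

The alkene is `CO/[CH:2]=[CH:1]/[N+](=O)[O-]`. Each of its two double-bonded carbons has one hydrogen and one substituent: C2 bears the methoxy group through oxygen, and C1 bears the nitro group through nitrogen. The two groups are drawn on opposite sides of the double bond, and both stand directly on reacting atoms.

The product is `CO[C@@H:2]1[CH2:8][CH:6]=[C:9](Cl)[CH2:7][C@H:1]1[N+](=O)[O-]`, a substituted cyclohexene with a carbocyclic ring of six atoms. Read round the ring, the atoms are C1, C2, C8, C6, C9 and C7. Its one ring double bond joins C6 and C9, and the chlorine remains on C9, now an alkene carbon of the ring. The methoxy group remains on C2 and the nitro group on C1, so these groups occupy neighbouring ring carbons, both drawn as stereocentres. C8 is a ring methylene between C6 and the methoxy-bearing carbon, and C7 is a ring methylene between the chlorine-bearing carbon and the nitro-bearing carbon. The step is taken along its endo path.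

As drawn, this reaction is a Diels-Alder reaction; a card of that class is counted over 49 such reactions that we have computed ourselves, each with a path that joins its two ends; all of them are computed here along the path that puts the dienophile's carbonyl, cyano or nitro group endo (under the diene, towards its two inner carbons) and places the carbon that bears it 1,3 to the diene's substituted carbon on the new ring, and pair a 2-substituted open-chain diene with an (E)-1,2-disubstituted alkene. A barrier counts from the separated molecules; all energies are electronic, at ωB97M-V/def2-TZVP//B3LYP-D3(BJ)/def2-SVP in the gas phase. The card's median barrier is 19.3 kcal/mol, and eight of ten of its barriers lie between 15.5 kcal/mol and 25.4 kcal/mol. As an estimate for a member left out, the median of the others has a mean absolute error of 3.1 kcal/mol; for 37% of the members it lies within two kcal/mol. For this reaction the estimate, the median of the other members, is 19.3 kcal/mol. Calculated, the barrier is 24.4 kcal/mol. Against the card's middle eight tenths this barrier lies inside the span. At 5.1 kcal/mol too low, the estimate's miss is larger than the card's mean error of 3.1 kcal/mol. At the saddle point, for C8-C2 the card's middle eight tenths run from 2.07 Å to 2.22 Å, the card's estimate is 2.15 Å, the calculated length 2.16 Å; for C7-C1 the card's middle eight tenths run from 2.24 Å to 2.47 Å, the card's estimate is 2.33 Å, the calculated length 2.24 Å. By how far its bonds have changed, this is an early transition state.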